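I start with what is drawn. One molecule is `Br[c:9]1o[cH:2][cH:1][cH:4]1`, a five-membered ring with one oxygen. C9 carries the bromine and sits next to the ring oxygen. C2 sits on the other side of that oxygen and bears only hydrogen. C4 and C1 lie between them. The other molecule is `O=C[C:6](F)=[CH2:5]`. C6 carries the fluorine and the aldehyde group. C5 is a plain methylene end.

Now the bonds. C9-C5 forms. C2-C6 forms. C4-C1 rises to a double bond. C5-C6, C9-C4 and C1-C2 each drop to a single bond. The reacting atoms make a ring of six at the transition state, which is exo and has the aldehyde carbonyl group s-cis to the C5-C6 double bond. The ring oxygen ends up as a bridge in `O=C[C@@]1(F)C[C@]2(Br)C=C[C@H]1O2`.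

How high is the climb? The forecaster reasoned that the aldehyde group and the fluorine pull electron density out of the alkene, while it thought the bromine a weak donor into the ring. The forecaster argued that the ring would have to give up its special stabilisation on the way up, so the climb should cost more than for an open-chain diene. It reasoned that joining C9 to C5 would be the less helpful pairing. The fluorine on C6 was expected to help somewhat, since the forecaster thought such a carbon would be happier tetrahedral. For the reaction energy, the forecaster reasoned that the gain of two single bonds would be partly cancelled by that same loss in the ring and by the cost of the oxygen bridge.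

I need a convention next: barriers are counted from the separated molecules; unless something else is named they are given in electronic energy, in the gas phase, at ωB97M-V/def2-TZVP//B3LYP-D3(BJ)/def2-SVP. Under it the calculation finds a barrier in electronic energy above the separated molecules at ωB97M-V/def2-TZVP//B3LYP-D3(BJ)/def2-SVP in the gas phase that comes to 18.8 kcal/mol. On the barrier, the blind forecast of 19.0 kcal/mol for the barrier in electronic energy above the separated molecules at ωB97M-V/def2-TZVP//B3LYP-D3(BJ)/def2-SVP in the gas phase came out 0.2 kcal/mol too high, which counts as a hit. The product side shows a reaction energy of -16.4 kcal/mol in electronic energy between the separate, relaxed molecules of the two sides at ωB97M-V/def2-TZVP//B3LYP-D3(BJ)/def2-SVP in the gas phase. The blind forecast of -15.0 kcal/mol for the reaction energy in electronic energy between the separate, relaxed molecules of the two sides at ωB97M-V/def2-TZVP//B3LYP-D3(BJ)/def2-SVP in the gas phase came out 1.4 kcal/mol too high, which counts as a hit.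

The same geometries can be re-evaluated at other levels. Side by side, the barrier in electronic energy above the separated molecules in the gas phase, always with the saddle point and the minima on both sides as optimised at B3LYP-D3(BJ)/def2-SVP, comes to 13.8 kcal/mol at B3LYP-D3(BJ)/def2-SVP, 17.4 kcal/mol at B3LYP-D3(BJ)/def2-TZVP, 10.9 kcal/mol at PBE0-D3(BJ)/def2-SVP, 13.6 kcal/mol at PBE0-D3(BJ)/def2-TZVP and 18.8 kcal/mol at ωB97M-V/def2-TZVP. I take the shifts against the geometry's own level one at a time. In electronic energy in the gas phase, the change from B3LYP-D3(BJ)/def2-SVP to B3LYP-D3(BJ)/def2-TZVP//B3LYP-D3(BJ)/def2-SVP raises the barrier, counted from the separated molecules, by 3.5 kcal/mol. In electronic energy in the gas phase, the change from B3LYP-D3(BJ)/def2-SVP to PBE0-D3(BJ)/def2-SVP//B3LYP-D3(BJ)/def2-SVP lowers the barrier, counted from the separated molecules, by 3.0 kcal/mol. In electronic energy in the gas phase, the change from B3LYP-D3(BJ)/def2-SVP to PBE0-D3(BJ)/def2-TZVP//B3LYP-D3(BJ)/def2-SVP moves the barrier, counted from the separated molecules, by 0.3 kcal/mol, which counts as about the same.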